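The case is a cycloaddition between `CCC#[N+][O-]` and `O=C/C=C/Cl`, written with labels as `CC[C:7]#[N+:4][O-:9].O=C/[CH:3]=[CH:1]/Cl>>CC[C:7]1=[N:4][O:9][C@H:3](C=O)[C@H:1]1Cl`. What the drawings show comes before any energy. In the nitrile oxide, C7 carries an ethyl group and is triply bonded to N4, which bears a formal positive charge; O9, at the end of the three-atom unit, bears the formal negative charge. In the alkene, C1 carries the chlorine atom and C3 carries the aldehyde group, and the two substituents stand trans across the double bond. The product `CC[C:7]1=[N:4][O:9][C@H:3](C=O)[C@H:1]1Cl` is a ring of five atoms in which C7 is joined to the chlorine-bearing carbon and O9 to the carbon that holds the aldehyde group.

The list of changes can be read from the same drawings. Two bonds form: C7-C1 is a new bond between carbon atoms, and O9-C3 is a new bond between oxygen and carbon. The bond C7-N4 drops to a double bond, and C1-C3 drops to a single bond. The reacting atoms form a ring of five atoms at the transition state, where the aldehyde's carbonyl group lies s-cis to the reacting C1-C3 double bond in the calculation.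

The drawings leave several things open. Do the two new bonds change in one stage or in two? Where in that stretch does the transition state lie? Does one of the new bonds run behind the other? How high is the barrier?

Two conventions are needed to follow the path. For the energies, what follows is electronic energy at B3LYP-D3(BJ)/def2-SVP in the gas phase wherever nothing else is named, with each barrier counted from the complex of the two partners. For the bonds, by bond order is meant the Wiberg bond order in the IAO basis.

The reactant end of the path is the place to look at the two gaps that must close, one between the carbon atoms and one between oxygen and carbon. According to the calculation, 1% into the stretch of the path in which the bonds change, the electronic energy at B3LYP-D3(BJ)/def2-SVP in the gas phase stands at 6.4 kcal/mol above the complex of the two partners; C7-C1 is 2.51 Å long (bond order 0.07), O9-C3 is 2.61 Å long (0.04).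

On the question of stages, along the path the bonds change in one stage. The position of the saddle point is then located within that stretch: the transition state lies at 33% of the stretch of the path in which the bonds change. In terms of bond progress, judged by how far the bond changes have come, the transition state is early.

Beyond the saddle point the interest turns to the same two contacts on the product side, read again by length and bond order. There, 73% into the stretch of the path in which the bonds change, the electronic energy at B3LYP-D3(BJ)/def2-SVP in the gas phase stands at 7.7 kcal/mol below the complex of the two partners; C7-C1 is 1.59 Å long (bond order 0.91), O9-C3 is 1.97 Å long (0.60).

The question of sequence has a direct computed answer: along the path O9-C3 lags behind C7-C1. Each new bond can also be given a midpoint of its own. For the carbon-carbon contact, C7-C1 is half changed at 41% of the stretch of the path in which the bonds change. For the oxygen-carbon contact, O9-C3 is half changed at 60% of that stretch.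

The height of the climb remains. At the top of the path stands a barrier of 13.1 kcal/mol in electronic energy above the complex of the two partners at B3LYP-D3(BJ)/def2-SVP in the gas phase. A single-point energy on the same geometries yields a barrier of 16.2 kcal/mol in electronic energy above the complex of the two partners at ωB97M-V/def2-TZVP//B3LYP-D3(BJ)/def2-SVP in the gas phase.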